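What did the forecaster have in hand, and what was missing? It had the two drawn structures, the list of bonds that change, and the name of the method; it had no geometry, no energy and no bond order. The reactant is `C=C(C)[C:7](=[CH2:2])[NH:1][C:8](=O)O`, the product `[H]/[N:1]=[C:7](\C(=C)C)[CH2:2][C:8](=O)O`. Reading the drawings is enough to fix the bookkeeping. C8 is the carbon of the carboxyl group, and in the reactant it hangs on N1. N1 sits on C7, and C7 carries a double bond to the methylene carbon C2 as well as an isopropenyl group. In the product the carboxyl group hangs on C2. The N1-C8 bond breaks and the C8-C2 bond forms. Along with that, C7-C2 drops to a single bond and N1-C7 rises to a double bond. The four reacting atoms N1, C7, C2 and C8 close a ring of four atoms at the transition state.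

From this the forecaster reasoned toward a barrier. It pictured C8 bound to both N1 and C2 across the small ring, and it thought that arrangement would be costly. The forecaster argued that the trigonal migrating carbon could accept partial bonding from both ends and that this should ease the cost somewhat. It also thought that the nitrogen lone pair and the vinyl group on C7 would spread charge. Even so, it expected the climb to be a high one. On the position of the saddle point, the forecaster reasoned that the bonds traded should roughly balance, so the transition state should be central. On the lengths, it expected the breaking bond to be clearly stretched, and it expected the forming bond to be the longer of the two, since it thought the carbon partner would have the longer bond at rest.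

What has to be known before anything else? Whether the shift runs in one go: the path has a single stage, and the saddle point carries a single imaginary frequency of 641i cm-1. Which stretch does that mode consist of? Within it, C8-C2 makes up 84% of the stretching of the two forming and breaking bonds in the imaginary mode.

Where, then, does C8 stand between its two partners? The new bond ends as C8-C2 at 1.51 Å at the product end of the path. The optimised saddle point has C8-C2 at 1.91 Å at the transition state. On this distance, the forecast of 2.10 Å for C8-C2 came out 0.19 Å too long. The old bond starts as N1-C8 at 1.37 Å at the reactant end of the path. At the top of the path the calculation finds N1-C8 at 1.55 Å at the transition state. The forecast of 1.95 Å for N1-C8 came out 0.40 Å too long.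

Lengths say where the atoms are; how far has the bonding itself moved? A convention is needed here: charges are IAO charges and bond orders are Wiberg bond orders in the IAO basis, at B3LYP-D3(BJ)/def2-SVP. By that count the saddle point shows C8-C2 with a bond order of 0.53 at the transition state and N1-C8 with a bond order of 0.76. The two bonds that only change their order appear as N1-C7 with a bond order of 1.54 and C7-C2 with a bond order of 1.18. Put as progress, C8-C2 stands at 55% of its change in bond order, while N1-C8 stands at 33% of its change in bond order. Averaged, the two forming and breaking bonds have made 44% of their change in bond order on average. Concerning the place of the saddle point on the path, the blind forecast that the transition state would be central holds: the transition state is central.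

Does charge move while the carboxyl group crosses? The methylene carbon goes from C2 with a charge of -0.33 e at the reactant end of the path to C2 with a charge of -0.43 e at the transition state. For the nitrogen the pair is N1 with a charge of -0.32 e at the reactant end of the path and N1 with a charge of -0.24 e at the transition state.

The remaining question is how high the path runs, and an energy needs its terms stated: the level is ωB97M-V/def2-TZVP//B3LYP-D3(BJ)/def2-SVP in the gas phase and the energies are given in electronic energy, unless something else is named; a barrier is counted from the minimum at the reactant end of the path. The two ends of the path are separated by a reaction energy of 4.8 kcal/mol in electronic energy between the minima at the two ends of the path at ωB97M-V/def2-TZVP//B3LYP-D3(BJ)/def2-SVP in the gas phase. Does the height depend on the functional used for the energy? The geometry level itself yields a 60.8 kcal/mol barrier in electronic energy above the minimum at the reactant end of the path at B3LYP-D3(BJ)/def2-SVP in the gas phase. A second functional on the same structures returns a 60.4 kcal/mol barrier in electronic energy above the minimum at the reactant end of the path at M06-2X/def2-TZVP//B3LYP-D3(BJ)/def2-SVP in the gas phase. The reference value for this text is a 58.1 kcal/mol barrier in electronic energy above the minimum at the reactant end of the path at ωB97M-V/def2-TZVP//B3LYP-D3(BJ)/def2-SVP in the gas phase. Against that value, the blind forecast of 48.0 kcal/mol for the barrier in electronic energy above the minimum at the reactant end of the path at ωB97M-V/def2-TZVP//B3LYP-D3(BJ)/def2-SVP in the gas phase came out 10.1 kcal/mol too low.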